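`C[Si:6](C)(C)[C:7](c1ccc(C(F)(F)F)cc1)=[O:1]`

A trimethylsilyl group and a benzene ring both sit on the carbonyl carbon C7 of the reactant, and the step as drawn reads `C[Si:6](C)(C)[C:7](c1ccc(C(F)(F)F)cc1)=[O:1]>>C[Si:6](C)(C)[O:1][C:7]c1ccc(C(F)(F)F)cc1`. As drawn, from left to right, this step is a 1,2-shift of silicon from carbon to oxygen in an acylsilane.

Start at the silicon. Si6 carries three methyl groups, and its fourth bond goes straight to C7, so silicon here has four carbon neighbours. C7 has three neighbours: Si6, the oxygen O1 through a double bond, and one carbon of the ring. O1 has no other neighbour, and neither C7 nor O1 carries a hydrogen. Si6 and O1 are both attached to C7, with no direct bond between them in the reactant. The benzene ring holds six carbons. A trifluoromethyl group stands on the ring carbon para to the one attached to C7, and the other four ring carbons each carry a hydrogen. No formal charge is drawn on any atom, on either side of the arrow.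

Both sides hold the same atoms: nothing joins and nothing leaves. The changes lie in the three bonds among Si6, C7 and O1. Si6-O1 forms, Si6-C7 breaks, and C7-O1 drops to a single bond. The methyl groups on Si6, the ring and the trifluoromethyl group stand unchanged on both sides.

In the product, `C[Si:6](C)(C)[O:1][C:7]c1ccc(C(F)(F)F)cc1`, O1 bears Si6 and C7, each through a single bond, silicon has three carbon neighbours and one oxygen, and C7 has O1 and the ring carbon as its only neighbours.

Barriers from the reactant at its lowest located minimum, in electronic energy, in the gas phase, on geometries optimised at B3LYP-D3(BJ)/def2-SVP. +2.0 kcal/mol: by so much this step's barrier moves from B3LYP/def2-SVP, 33.8 kcal/mol, to B3LYP-D3(BJ)/def2-SVP, 35.8 kcal/mol. In its class, 43 steps computed alike, the same change comes to +1.4 kcal/mol in the median and to between +0.5 kcal/mol and +2.1 kcal/mol in eight of ten: this step lies inside that span. What to allow for on a next step of this class computed alike: 0.9 kcal/mol around the barrier at B3LYP/def2-SVP with the class's median added, as in eight of ten or more of these steps. For this step the sum is 35.2 kcal/mol and the barrier at B3LYP-D3(BJ)/def2-SVP 35.8 kcal/mol: 0.6 kcal/mol apart, within the allowance; taken as it is, the barrier at B3LYP/def2-SVP misses that at B3LYP-D3(BJ)/def2-SVP by 2.0 kcal/mol; this step is one of the 43 steps counted.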